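`CC(C)(C)O[C:5]1=[C:4](C(F)(F)F)[CH2:3][N:1]=[N:9][CH2:8]1`

A tert-butoxy group, bound through its oxygen, sits on C5 and a trifluoromethyl group sits on C4, and each of these two ring carbons has a methylene carbon beside it that carries a bond to nitrogen: C8 next to C5, C3 next to C4. The reaction as drawn is `CC(C)(C)O[C:5]1=[C:4](C(F)(F)F)[CH2:3][N:1]=[N:9][CH2:8]1>>CC(C)(C)O[C:5]([C:4](C(F)(F)F)=[CH2:3])=[CH2:8].[N:1]#[N:9]`. The step drawn here, read from left to right, is a retro-Diels-Alder loss of dinitrogen from a 3,6-dihydropyridazine to a diene. The reactant `CC(C)(C)O[C:5]1=[C:4](C(F)(F)F)[CH2:3][N:1]=[N:9][CH2:8]1` is a six-membered ring of four carbons and two nitrogens, with one double bond between N1 and N9 and a second between C4 and C5. The two methylene carbons C3 and C8 link these two units, and each carries two hydrogens. No atom in the drawing bears a formal charge. The C3-N1 bond breaks and the C8-N9 bond breaks, which opens the ring at two places, and N1 and N9 depart as the molecule `[N:1]#[N:9]`. The N1-N9 bond rises to a triple bond. Among the carbons, C3-C4 rises to a double bond, C5-C8 rises to a double bond, and C4-C5 drops to a single bond. The diene `[CH2:8]=[C:5](OC(C)(C)C)[C:4](=[CH2:3])C(F)(F)F` is an open chain of four carbons, with C3 and C8 as its methylene ends and C4 and C5 as its inner carbons. Each barrier stands above the reactant at its lowest located minimum; barriers are told in electronic energy, at B3LYP-D3(BJ)/def2-SVP; every structure stays as optimised in the gas phase; a solvent model changes the energy alone. The barrier of this step is 11.8 kcal/mol in a conductor-like polarizable continuum model of acetonitrile, 12.7 kcal/mol in the SMD (solvation model based on density) continuum model of acetonitrile, and the shift is +0.9 kcal/mol. Taking the 345 counted steps of the class together, the shifts centre on a median of +0.7 kcal/mol, with eight of ten inside +0.5 kcal/mol to +0.9 kcal/mol; this step, itself counted, lies at the upper edge of that span. When a further step of the class is taken up, add 0.7 kcal/mol to the value in the conductor-like model of acetonitrile, and the result estimates that step's barrier in the SMD model of acetonitrile, plus or minus 0.2 kcal/mol, the farthest that the span runs from its median; the margin speaks of the shift alone and leaves open whether either model is right. For the step at hand, 11.8 kcal/mol plus 0.7 kcal/mol gives 12.5 kcal/mol; the barrier computed in the SMD model of acetonitrile is 12.7 kcal/mol, and that leaves 0.2 kcal/mol, inside the margin; with nothing added the gap would be 0.9 kcal/mol.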